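I look at the drawing before anything else: `c12ccc(Nc3nc(SCC(OCC)=O)n[c:1](c3)[Cl:9])cc2cccn1.[O-:8][c:7]1ccccc1>>c1(Nc2ccc3c(c2)cccn3)nc(SCC(=O)OCC)n[c:1]([O:8][c:7]2ccccc2)c1.[Cl-:9]`. The forecaster thought that the ring nitrogens beside and across from C1 would carry the charge of an attack there. What happens here is an attack of an anionic nucleophile at an aromatic carbon that bears a halogen.

I read the labels and commit to the changes. C1-O8 forms. C1-Cl9 breaks. O8 comes from the phenoxide, and chloride leaves.

The forecaster reasoned that the amino group would donate electron density into the same positions. It reasoned that the thioether should help only modestly. The forecaster concluded that the ring should be less electrophilic than a bare one. The forecaster judged phenoxide a weakly basic oxygen nucleophile. It expected little gain from bonding to carbon. The forecaster expected no long-lived addition intermediate. It pictured one saddle point that would resemble the addition adduct.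

Now the height. The forecaster reasoned that a bare anion should have a lower intrinsic barrier. It argued that phenoxide would give up some binding to its partner to reach C1. It concluded with one figure for the barrier.

Now the geometry. The forecaster expected C1-Cl9 to be clearly stretched at that saddle point. It expected C1-O8 to be long there, with both partners substantially engaged.

I take the calculation now, one item at a time. Before any energy, I fix my terms. A neural network potential named OrbMol v2 supplied the energies and structures. I note the convention: the scale is gas-phase electronic energy, from the complex of both partners, save where noted. One more term: Wiberg bond orders and charges were taken from GFN2-xTB.

I commit to the height of the barrier now. The computation yields a barrier of 13.8 kcal/mol. The blind forecast of 14.0 kcal/mol for the barrier was 0.2 kcal/mol too high. The balance of the whole step is my next item, and I note a reaction energy of -18.2 kcal/mol from the first minimum to the last, with the products together as one complex. A single initial conformer underlies the barrier.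

What of the charge? The phenoxide has given up charge at the saddle point. The substrate has taken up charge at the transition state.

I go to the oxygen side. For bonding I note C1-O8 with a bond order of 0.47 at the saddle point, and beside it C7-O8 with a bond order of 1.22. I take a C1-O8 distance of 1.35 Å at the product end of the path as my yardstick. Against it stands a C1-O8 distance of 1.84 Å in the transition structure. The guess of 1.85 Å for C1-O8 was 0.01 Å too long.

I go to the chlorine side. For bonding I note C1-Cl9 with a bond order of 0.90. I pair a C1-Cl9 distance of 1.73 Å at the reactant end with C1-Cl9 of length 1.78 Å at the saddle. The forecast of 2.05 Å for C1-Cl9 proved 0.27 Å too long. The potential approximates ωB97M-V/def2-TZVPD. A correction fitted to DFT on steps of this kind lowered the energy of the saddle point by three tenths of a kcal/mol.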